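`CC(=O)[C:5]#[N+:2][O-:1].C[C:8](c1ncco1)=[S:6]`

On the left, an acetyl group sits directly on C5 of the nitrile oxide `CC(=O)[C:5]#[N+:2][O-:1]`, the carbon at the end of the chain C5, N2, O1. N2 carries a formal plus charge and O1 a formal minus charge. The partner is the thioketone `C[C:8](c1ncco1)=[S:6]`, which has a methyl group and an oxazole ring on its thiocarbonyl carbon C8. That ring is joined to C8 through the carbon lying between its nitrogen and its oxygen. The step as drawn is `CC(=O)[C:5]#[N+:2][O-:1].C[C:8](c1ncco1)=[S:6]>>CC(=O)[C:5]1=[N:2][O:1][C@:8](C)(c2ncco2)[S:6]1`. The step drawn here, read from left to right, is a 1,3-dipolar cycloaddition of a nitrile oxide to a thiocarbonyl group.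

The two molecules become a single neutral product, `CC(=O)[C:5]1=[N:2][O:1][C@:8](C)(c2ncco2)[S:6]1`. Two new bonds appear: C5-S6 forms, linking the nitrile oxide carbon to the sulfur, and O1-C8 forms, linking the oxygen to the thiocarbonyl carbon. S6-C8 drops to a single bond. C5-N2, a triple bond in the nitrile oxide, is drawn as a double bond in the product. The formal charges on N2 and O1 are gone from the drawing. The new ring has five atoms, running C5, N2, O1, C8, S6 and back to C5. C8 now has four different partners, and the product is drawn as one configuration at that stereocentre.

The comparison is of electronic energies in the gas phase; reaction energies are differences between the separate, relaxed molecules of the two sides; the geometries come from B3LYP-D3(BJ)/def2-SVP and stay the same at both levels. This step's reaction energy is -43.8 kcal/mol at M06-2X/def2-TZVP and -47.5 kcal/mol at ωB97M-V/def2-TZVP: a shift of -3.7 kcal/mol. Over 71 counted steps of this class, the median shift is -3.2 kcal/mol, with eight of ten between -4.5 kcal/mol and -2.2 kcal/mol; among those counted, this step lies inside that span. As to a further step of the class, take 3.2 kcal/mol off its reaction energy at M06-2X/def2-TZVP to estimate the one at ωB97M-V/def2-TZVP; the margin is 1.3 kcal/mol (how far the span above reaches from its median); it is the shift's spread that the margin measures: how near either level comes to the true value is another matter. This step by the rule: -43.8 kcal/mol less 3.2 kcal/mol comes to -47.0 kcal/mol; at ωB97M-V/def2-TZVP the calculation gives -47.5 kcal/mol, 0.5 kcal/mol away, inside the margin.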